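How far along its path does the saddle point of this step lie, how does that position go with the reaction energy, and does this step go with its class? The groups at the reacting atoms stand in the reaction as drawn: `COC(OC)/[CH:6]=[CH:9]/[CH2:1][SiH:2](C)C>>COC(OC)[C@H:6]([CH:9]=[CH2:1])[SiH:2](C)C`. The step drawn here, read from left to right, is a 1,3-silyl shift of an allylsilane.

The reactant is an open chain, and its substituents can be taken atom by atom. On Si2 sit one hydrogen and two methyl groups, and these stay on Si2 from one side of the arrow to the other. C1 is a methylene carbon bound to Si2 and to C9. C9 bears one hydrogen and is joined by the double bond to C6. C6 bears one hydrogen and a dimethoxymethyl group, which is a carbon with two methoxy groups and one hydrogen of its own. That carbon is not a reacting atom; it stands next to C6 and is the one substituent on the chain of C1, C9 and C6 besides the silyl group.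

The product holds the same atoms in a new arrangement. C6 now carries four different groups: its hydrogen, the dimethoxymethyl group, the silyl group with Si2, and a vinyl group made of C9 and C1. C6 is thus a stereocentre in the product, and C1 is a methylene end with two hydrogens and no silicon on it.

Four bonds change between the two structures. The new bond Si2-C6 forms, and Si2-C1 breaks. C1-C9 rises to a double bond, and C9-C6 drops to a single bond. Si2 therefore ends on the carbon at the opposite end of the three-carbon chain, the carbon that bears the dimethoxymethyl group. C9 remains the middle atom, bound to both C1 and C6 in both structures. The two structures differ in which end of that chain holds Si2 and which end shares the double bond with C9. The question now is where the saddle point lies on the path between these two structures.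

How far a bond has come means the share that it has made of its change in Wiberg bond order between the path's two ends; energies are electronic, at B3LYP-D3(BJ)/def2-SVP, in the gas phase, counted from the minimum at the reactant end of the path. The step has a barrier of 49.3 kcal/mol and a reaction energy of -0.3 kcal/mol. The saddle point has Si2-C6 at 2.36 Å (bond order 0.25) and Si2-C1 at 2.37 Å (bond order 0.24). On the mean the two forming and breaking bonds have come 52% of their way at the saddle point; the 45 steps of its class computed alike show a median of 52%, eight of ten between 50% and 54%: this step lies inside that span. These steps split at their median reaction energy, +4.2 kcal/mol: the less uphill half has its saddle points at a median of 51%, the other half at 53%: in this class the bonds have come less far at the saddle points of the less uphill steps; this step is of the less uphill half. Taken class by class, 116 classes computed alike: the classes' saddle points lie at a median of 27% in the third with the most downhill median reaction energies (-107.7 kcal/mol to -31.9 kcal/mol), 40% in the middle third, 51% in the third at the uphill end (-6.0 kcal/mol to +37.8 kcal/mol); this step's class, at +4.2 kcal/mol, belongs to the last third; for related steps textbooks know this direction, the more downhill the earlier the saddle point, as the Hammond postulate. In 0 of every 100 steps of this step's class the bond that stands in Si2-C6's place is further along at the saddle point than the one in Si2-C1's, in 100 the other way round; in 0 the two are level or no call can be made; in this step Si2-C1 is the further along. In this step's class the bonds have come within 2 points of the class's median in eight of ten or more of the steps: so much to allow for on a next step of the class; less far the less uphill that next step is.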